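Reading `C[N+:3](C)(C)[N-:2][C:6](=[O:1])[c:9]1ccc(C#N)cc1>>C[N:3](C)C.N#Cc1cc[c:9]([N:2]=[C:6]=[O:1])cc1`, the bonds to be made and broken are these: C9-N2 forms, C9-C6 breaks and N2-N3 breaks. The step drawn here, read from left to right, is a Curtius-type rearrangement of an N-acyl aminimide, the carbon group passing from the acyl carbon to nitrogen as the tertiary amine leaves. The starting molecule, `C[N+:3](C)(C)[N-:2][C:6](=[O:1])[c:9]1ccc(C#N)cc1`, is neutral overall and carries two formal charges on neighbouring atoms. N3 bears three methyl groups and the positive charge, and it is bonded to N2, which bears the negative charge. N2 has two neighbours, N3 and the acyl carbon C6. C6 has three neighbours: N2, the doubly bonded oxygen O1 and the ring carbon C9. That ring is a six-membered benzene ring, and the carbon opposite C9 bears a cyano group. C9 and N2 are both attached to C6, one on each side, and are not bonded to each other in the drawing. The step gives two molecules. One is `C[N:3](C)C`, trimethylamine, in which N3 keeps its three methyl groups and has no formal charge. The other is `N#Cc1cc[c:9]([N:2]=[C:6]=[O:1])cc1`, an aryl isocyanate. New in it is the C9-N2 bond, which puts the nitrogen directly on the ring, and C6-N2 rises to a double bond. N2 now bears C9 and C6, C6 bears N2 and O1, and no atom of this molecule carries a formal charge. Counted from the reactant at its lowest located minimum: electronic energies, gas phase, geometries from B3LYP-D3(BJ)/def2-SVP throughout. 37.1 kcal/mol at B3LYP-D3(BJ)/def2-SVP, 34.0 kcal/mol at B3LYP-D3(BJ)/def2-TZVP: this step's barrier moves by -3.1 kcal/mol between the two. The median move among 33 steps of its class computed alike is -2.8 kcal/mol; the middle eight tenths reach from -3.2 kcal/mol to -2.4 kcal/mol: this step lies inside that span. For a next step computed alike, put the B3LYP-D3(BJ)/def2-TZVP barrier at the B3LYP-D3(BJ)/def2-SVP barrier plus the class's median, allowance 0.4 kcal/mol: for eight of ten or more of the counted steps the allowance was enough. Before anything is added, this step's two barriers stand 3.1 kcal/mol apart; adding the median gives 34.3 kcal/mol and leaves 0.3 kcal/mol: within the allowance. This step is one of the 33 steps counted.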